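Look at the two molecules as drawn before you think about any energy. One is `Br[C:3]#[N+:5][O-:6]`: a bromine sits on C3, C3 is triply bonded to N5, and N5 carries the formal positive charge next to the negative O6. The other is `O=C1CC[CH:4]=[C:2]1Br`, a five-membered ring holding a carbonyl group. C2 bears a bromine and is joined to the carbonyl carbon; C4 bears a hydrogen and is joined to a methylene group.

What has to happen to reach `O=C1CC[C@H:4]2[O:6][N:5]=[C:3](Br)[C@@:2]12Br`? Two bonds form: C3-C2 is a new bond and O6-C4 is a new bond. C3-N5 drops to a double bond. C2-C4 drops to a single bond. At the saddle point the reacting atoms C3, N5, O6, C4 and C2 form a ring of five atoms. In the product both bromines stay where they were, one on C3 and one on C2.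

Where were the geometries found? The saddle point and the minima on both sides were optimised at B3LYP-D3(BJ)/def2-SVP in the gas phase; every other level named below is a single point on those structures. Now you need an energy convention: what follows is electronic energy at B3LYP-D3(BJ)/def2-SVP in the gas phase wherever nothing else is named, with each barrier counted from the separated molecules.

Two questions are open. What does the dispersion term contribute to the barrier of this step? And what does changing the level do to it?

Take the dispersion term to begin with: at B3LYP-D3(BJ)/def2-SVP, in electronic energy, the D3(BJ) dispersion term lowers the barrier, counted from the separated molecules, by 9.6 kcal/mol. Then the change of level: going from B3LYP-D3(BJ)/def2-SVP to PBE0-D3(BJ)/def2-TZVP//B3LYP-D3(BJ)/def2-SVP, in electronic energy in the gas phase, raises the barrier, counted from the separated molecules, by 3.2 kcal/mol.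

How high is the barrier itself at each level? For this saddle point, the barrier in electronic energy above the separated molecules in the gas phase, always with the saddle point and the minima on both sides as optimised at B3LYP-D3(BJ)/def2-SVP, comes to 5.0 kcal/mol at B3LYP-D3(BJ)/def2-SVP, 14.6 kcal/mol at B3LYP/def2-SVP and 8.2 kcal/mol at PBE0-D3(BJ)/def2-TZVP.

And how does the product side stand against the two separate reactants? At the geometry's own level the calculation gives a reaction energy in electronic energy between the separate, relaxed molecules of the two sides at B3LYP-D3(BJ)/def2-SVP in the gas phase that comes to -44.6 kcal/mol. With the dispersion term left out you have a reaction energy in electronic energy between the separate, relaxed molecules of the two sides at B3LYP/def2-SVP//B3LYP-D3(BJ)/def2-SVP in the gas phase that comes to -35.6 kcal/mol. The third level yields a reaction energy in electronic energy between the separate, relaxed molecules of the two sides at PBE0-D3(BJ)/def2-TZVP//B3LYP-D3(BJ)/def2-SVP in the gas phase that comes to -47.0 kcal/mol.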